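How high is the barrier for `c1cccc(Cl)c1NC(=O)OCC1=CCC[N:5](C1)C.CNC(=O)[CH2:1][Cl:4]>>CNC(=O)[CH2:1][N@@+:5]1(C)CCC=C(COC(=O)Nc2ccccc2Cl)C1.[Cl-:4]`, and how long are the two changing bonds at its transition state?

Seeing only the structures, the forecaster thought that two neutral molecules would become a cation and a chloride anion. The change drawn is an SN2 attack on an alkyl halide by a tertiary amine.

Let us read the drawing together. N5 is the ring nitrogen of the substrate and carries a methyl group. C1 is the methylene carbon of the chloroacetamide, bonded to Cl4 and to the carbonyl carbon. N5-C1 forms and C1-Cl4 breaks. In the product N5 carries four carbon substituents and a formal positive charge, and Cl4 is a chloride ion. The chlorine on the benzene ring stays where it is.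

Now follow the forecaster's reasoning patiently. The forecaster reasoned that the separating charges would have only their attraction within the pair to pay for them. It reasoned that the carbonyl next to C1 would help the backside attack. It judged the primary carbon C1 to be unhindered. N5 should be a fairly basic ring amine. The amide hydrogen might lean toward Cl4 as it took up charge, and the carbamate hydrogen could reach over too. These contacts should lower the electronic barrier. It expected a further free-energy cost from joining two molecules into one ordered arrangement.

The forecaster also reasoned that the carbonyl should bring the transition state somewhat toward the reactants. It thought that the growing charges would demand a clear stretch of C1-Cl4 beyond its normal length. It expected N5-C1 to remain clearly longer than the final bond.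

Now to your first question, the barrier. Coordinates and energies rest on OrbMol v2 (a neural network potential). Barriers count from the separated molecules, as gas-phase free energy (1 atm, 298 K, low modes treated after Grimme), where nothing else is named. The computation finds a barrier of 33.0 kcal/mol. The blind forecast of 29.0 kcal/mol for the barrier was 4.0 kcal/mol too low. The path began from a single initial conformer.

Your second question concerns the transition state itself. Charges and Wiberg bond orders were taken from GFN2-xTB. The computed structure has an angle N5-C1-Cl4 of 168° at the saddle. Its two changing bonds carry a bond order of 0.35 for N5-C1 at the saddle point and a bond order of 0.50 for C1-Cl4.

Next come the lengths, beginning on the chlorine side. The reactants have C1-Cl4 at 1.79 Å at the path's reactant end. The saddle point has C1-Cl4 measuring 2.32 Å in the transition state. The forecast of 2.32 Å for C1-Cl4 came out right to the printed digit.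

Finally, the nitrogen side. The product has an N5-C1 separation of 1.51 Å at the path's product end. The saddle point has N5-C1 at 2.05 Å at the saddle point. The forecast of 2.05 Å for N5-C1 came out right to the printed digit. The potential approximates ωB97M-V with def2-TZVPD.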